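The question is how the step `C[Si:6](C)(C)[CH2:2][C:4](CC1CC1)=[O:5]>>C[Si:6](C)(C)[O:5][C:4](CC1CC1)=[CH2:2]` runs along its path and how high its barrier is. The structures come first. C2 is a methylene carbon that carries Si6, and Si6 bears three methyl groups. C2 is also joined to the carbonyl carbon C4, which holds O5 in a double bond. On its other side C4 carries a cyclopropylmethyl group, so the three-membered ring stands one carbon away from C4. On the right of the arrow Si6 sits on O5, and C2 and C4 share the double bond. Si6-O5 forms and Si6-C2 breaks. C2-C4 rises to a double bond and C4-O5 drops to a single bond. As drawn, from left to right, this step is a 1,3-shift of a silyl group from carbon to oxygen.

From these structures alone a forecaster reasoned as follows. The forecaster pictured O5 reaching Si6 opposite the departing C2 through a five-coordinate silicon, but was mistaken about the side: O5 and C2 are both bonded to C4, so O5 must come in beside C2. The forecaster reasoned that the oxygen lone pair could begin bonding to silicon while the silicon-carbon bond was still largely intact. It expected Si6-O5 to change before Si6-C2. The forecaster argued that the incipient silicon-oxygen interaction would keep the barrier in check. The transition state should be central, and the whole change should run in one stage with no intermediate.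

Now the calculation. For the numbers that come now, unless something else is named, an energy here is an electronic energy at B3LYP-D3(BJ)/def2-SVP in the gas phase, and a barrier is counted from the minimum at the reactant end of the path. Throughout, by bond order is meant the Wiberg bond order in the IAO basis, by charge the IAO charge. The two bonds to watch are Si6-O5 and Si6-C2. At 1% of the stretch of the path in which the bonds change the electronic energy at B3LYP-D3(BJ)/def2-SVP in the gas phase is 13.2 kcal/mol above the minimum at the reactant end of the path, with Si6-O5 at 2.50 Å (bond order 0.07), Si6-C2 at 1.94 Å (0.79).

Where does the transition state lie? The transition state comes at 53% of the stretch of the path in which the bonds change. The blind forecast that the transition state would be central holds: judged by how far the bond changes have come at the transition state, 54% on average (under 40% early, over 60% late), the transition state is central; the per cent of the stretch says where it lies on the way, which is another measure.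

How high does the energy stand at that saddle point? The calculation gives a barrier of 30.9 kcal/mol in electronic energy above the minimum at the reactant end of the path at ωB97M-V/def2-TZVP//B3LYP-D3(BJ)/def2-SVP in the gas phase. Beside it stands a barrier of 34.6 kcal/mol in electronic energy above the minimum at the reactant end of the path at B3LYP-D3(BJ)/def2-SVP in the gas phase. The blind forecast of 30.0 kcal/mol for the barrier in electronic energy above the minimum at the reactant end of the path at B3LYP-D3(BJ)/def2-SVP in the gas phase lies 4.6 kcal/mol under the calculated value.

Do the two bonds at silicon change in step or one after the other? Si6-O5 reaches half of its change at 52% of the stretch of the path in which the bonds change, and Si6-C2 reaches half of its change at 50% of that stretch. In the saddle-point structure, at the transition state, Si6-C2 and Si6-O5 are about equally far along. On the sequence, the blind forecast that Si6-O5 would change before Si6-C2 along the path stays open: the calculation does not settle it. As for the shape of the path, the forecast that the path would run in one stage holds: the path runs in one stage.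

The bonds to look at stay Si6-O5 and Si6-C2. At 97% of the stretch of the path in which the bonds change the electronic energy at B3LYP-D3(BJ)/def2-SVP in the gas phase is 14.4 kcal/mol above the minimum at the reactant end of the path, with Si6-O5 at 1.76 Å (bond order 0.68), Si6-C2 at 2.78 Å (0.03). At 97% of that stretch the path is not yet at its end: the energy there lies 21.7 kcal/mol above the minimum at the product end of the path. The calculation finds a reaction energy in electronic energy between the minima at the two ends of the path at B3LYP-D3(BJ)/def2-SVP in the gas phase that comes to -7.3 kcal/mol.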